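How high is the barrier when a ruthenium hydride meets this ketone? Before any energy, here is the step itself. `Clc1ccc(CC[C:3](C[C@@H](CCc2cccnc2)[OH:9])=[O:7])cc1.[RuH:4]<-1<-2<-3<-4<-56(<-[cH]7[c]1([cH]5[c]4([cH]2[c]73C)C)C)<-[NH2:1]CC[N]6S(C)(=[O:8])=[O:5]>>Clc1ccc(CC[C@H:3](C[C@@H](CCc2cccnc2)[OH:9])[OH:7])cc1.[Ru:4]<-1<-2<-3<-4<-56(<-[c]7(C)[cH]1[c]2(C)[cH]5[c]3(C)[cH]47)[NH:1]CC[N]6S(=[O:5])(C)=[O:8]`

What happens here is the reduction of a carbonyl group by a ruthenium hydride and the amine bound beside it. Start with the organic partner. Its carbonyl is C3-O7, and C3 carries a chain on each side. One chain ends in a chlorophenyl group; the other carries a hydroxyl group, whose hydrogen is H9, and ends in a pyridine ring. The origin of both energies and geometries is OrbMol v2 (a neural network potential). Now look at the metal. The ligands on Ru4 at the start include mesitylene and a mesylated ethylenediamine. An arrow in the drawing marks a ligand atom that lends electrons to the metal, and arrows from neighbouring carbons stand together for one side-on hold. Ru4 also carries the hydride H4, and N1, the amine nitrogen of the diamine, carries the proton H1. The other nitrogen bears the mesyl group, whose sulfonyl oxygens are O5 and O8. As drawn, C3-H4 and O7-H1 form, and Ru4-H4 and N1-H1 break. The product side shows a second alcohol on the organic partner, a new stereocentre at C3, and a ruthenium amido complex with its mesitylene still in place. At the start and at the end the two drawn molecules form a single complex.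

The drawing leaves questions open. Do H4 and H1 cross together, or does one go first? Does the hydroxyl hydrogen H9 stay with O8, or does it change partner to O5? And what does the climb cost, and where does the step end up?

No bond lengths are given for the start and the end, as too few were checked. Take the hydride first. At the transition state C3-H4 stands at 1.25 Å, and Ru4-H4 is 1.91 Å at the saddle. Take the proton next. N1-H1 is 1.14 Å at the transition state, while O7-H1 is 1.38 Å in the transition state. The hydride still bridges metal and carbon at the transition state, nearer to carbon, while the proton is on the move. Now the line of each transfer. The angle Ru4-H4-C3 is 143° at the saddle, and the angle N1-H1-O7 measures 164° at the saddle point. Then the atoms that receive and give. At the saddle point O7-C3 comes to 1.32 Å, and at the transition state Ru4-N1 measures 2.09 Å. A stop on the way, at an ion pair in which only the hydride has moved, is not ruled out by this method, and it would mean a second saddle point. Now H9. The contact H9···O8 runs from 2.0 Å through 1.9 Å in the transition structure to 3.5 Å, and before the step the contact H9···O5 is 3.0 Å, at the saddle point 3.1 Å, after the step 1.9 Å.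

Last come the energies, the answer to the opening question. OrbMol v2 approximates ωB97M-V/def2-TZVPD, and a small network trained at this level on like steps corrected its electronic energies. Zero-point energy is not part of the electronic energies, and a hydrogen moves in this step. The scale is gas-phase electronic energy, from the starting form. The step passes over a saddle point 22.4 kcal/mol above the start. Just one starting conformer and arrangement of the partners was followed. Counted from the start, the final form is 3.7 kcal/mol higher.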